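You start with two bonds, and you can find them in the reaction as drawn, `CC[B:4](CC)[CH2:7]/[CH:2]=[CH:1]/Cl>>CC[B:4](CC)[C@H:1](Cl)[CH:2]=[CH2:7]`: B4-C1 forms and B4-C7 breaks. The step drawn here, read from left to right, is a 1,3-borotropic shift of an allylboron compound.

What is the molecule on the left? It is a borane. B4 carries two ethyl groups and, as its third substituent, C7, a methylene carbon. C7 is joined to C2, and C2 is joined to C1 by a double bond. So the boron stands at one end of a chain of three carbon atoms, and you read that chain from the boron outward as C7, C2, C1.

What sits at the other end of the chain? C1 carries one chlorine atom and one hydrogen atom, and C2 carries one hydrogen atom. C7 and the chlorine atom are drawn trans across the double bond.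

Now the right-hand side. What has become of the boron? B4 still carries its two ethyl groups, but its third substituent is now C1. C1 keeps its chlorine atom and its hydrogen atom, and it is bonded to C2, which belongs to a vinyl group that ends in C7, now a terminal methylene carbon. So C1 bears four different substituents: boron, chlorine, hydrogen and the vinyl group. It is a stereocentre, and the product is drawn with one defined configuration there.

Which other bonds change, beyond the two at boron? The carbon chain has to shift its double bond. C7-C2 rises to a double bond. C2-C1 drops to a single bond. The boron thus ends up on the carbon atom that carries the chlorine, and the double bond ends up at the other end of the chain.

What stays untouched? The two ethyl groups on boron and the carbon-chlorine bond are drawn alike on both sides. Reactant and product are isomers: the same atoms, connected differently.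

Energies are electronic, at B3LYP-D3(BJ)/def2-SVP in the gas phase, counted from the minimum at the reactant end of the path; how far a bond has come means the share made of its change in Wiberg bond order between the path's two ends. This step's barrier is 14.2 kcal/mol and its reaction energy +0.1 kcal/mol. The saddle point has B4-C1 at 1.76 Å (bond order 0.64) and B4-C7 at 1.87 Å (bond order 0.54). On the mean the two forming and breaking bonds have come 56% of their way at the saddle point; the 155 steps of its class computed alike show a median of 54%, eight of ten between 50% and 59%: this step lies inside that span. Of these steps the half with a reaction energy of +4.5 kcal/mol or under has its saddle points at a median of 53%, the other half at 54%: within a point of each other: in this class the two halves do not part; this step is of the less uphill half. Three classes, computed alike and ordered by their median reaction energies, each with that median and, behind it, the median of how far the bonds have come at its saddle points: 789 steps of the kind a 1,3-dipolar cycloaddition of a nitrile sulfide to an alkene: -35.1 kcal/mol, 27%; 617 steps of the kind a hetero-Diels-Alder reaction of a diene with a heterodienophile: -15.4 kcal/mol, 43%; this step's own class, 155 steps: +4.5 kcal/mol, 54%. A next step of this step's class has 5 points to allow for around the class's median: eight of ten or more of its steps keep within that. At the more reliable ωB97M-V/def2-TZVP the median reaction energy for the 1,3-dipolar cycloaddition of a nitrile sulfide to an alkene would be about -45 kcal/mol in place of -35.1 kcal/mol.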